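The forecaster thought of a ring closure in a single event as soon as it saw the two molecules. Read off the drawn structures, `Cl[C:8]1=[CH:2]C[CH:7]=[CH:4]1` is a five-membered ring that carries two double bonds and a chlorine on C8, and `[CH2:5]=[CH:9]C(=O)C(F)(F)F` is an alkene whose carbon C9 bears a trifluoromethyl ketone. The ends of the ring's double-bond system are C2 and C7. C2-C5 forms and C7-C9 forms, and a bicyclic product results.

The forecaster reasoned that the five-membered ring already has the geometry needed to react, so that no conformational price would be paid. It reasoned that the chlorine on C8 would pull a little electron density out of the ring and should make the climb slightly harder. The forecaster judged the trifluoromethyl ketone to be a very strong activator of the alkene, so the frontier orbital gap and the electronic part of the climb should both be small. The forecaster assumed that the rest of the free energy cost would come from two molecules giving up their independent motion on becoming one. The forecaster pictured the alkene as polarised with C5 as its electrophilic end, so it expected C2-C5 to be the shorter contact at the saddle point and C7-C9 the longer one. A cheap climb and a product expected to lie well below the starting materials led it to guess a saddle point that would come early on the path.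

Now to the computed structure. To fix names, partner A is `Cl[C:8]1=[CH:2]C[CH:7]=[CH:4]1`, which bears C2, C4, C7 and C8, and partner B is `[CH2:5]=[CH:9]C(=O)C(F)(F)F`, which bears C5 and C9. The reacting atoms form a ring of six atoms in an endo arrangement, with the ketone's carbonyl group s-cis to the C5-C9 double bond. The optimised saddle point has C2-C5 measuring 2.03 Å at the transition state. The forecast of 2.15 Å for C2-C5 is 0.12 Å longer than the calculated value and counts as a hit. The other new contact shows up as C7-C9 measuring 2.70 Å. On that second distance, the forecast of 2.50 Å for C7-C9 is 0.20 Å shorter than the calculated value.

How far have the bonds come at this point? A word on definitions: by bond order is meant the Wiberg bond order in the IAO basis, by charge the IAO charge, at B3LYP-D3(BJ)/def2-SVP. For the bond at the methylene end of the alkene, C2-C5 stands at 47% of its change in bond order at the transition state; at the carbon next to the ketone, C7-C9 stands at 16% of its change in bond order. Across the pair, the two forming bonds have made 32% of their change in bond order on average. As to where the saddle point lies, the blind forecast that the transition state would be early holds: this is an early transition state.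

What remains is the height of the climb. The convention is this: the level is B3LYP-D3(BJ)/def2-TZVP//B3LYP-D3(BJ)/def2-SVP in the gas phase and the energies are given in free energy (harmonic, 1 M), unless something else is named; a barrier is counted from the separated molecules. The orbitals come into it here, and the gap from the HOMO of partner B to the LUMO of partner A at B3LYP-D3(BJ)/def2-SVP, 7.0 eV, is larger than the gap from the HOMO of partner A to the LUMO of partner B at B3LYP-D3(BJ)/def2-SVP, 3.6 eV. In the calculation, partner A has given up 0.22 e of charge at the transition state. In electronic terms, the 12.3 kcal/mol of electronic energy to distort partner A, the 9.4 kcal/mol of electronic energy to distort partner B and the electronic interaction energy of -21.4 kcal/mol between them add up to the barrier of 0.3 kcal/mol in electronic energy above the separated molecules at B3LYP-D3(BJ)/def2-SVP in the gas phase. The quantity a chemist plans by comes out as a barrier of 18.3 kcal/mol in free energy (harmonic, 1 M) above the separated molecules at B3LYP-D3(BJ)/def2-TZVP//B3LYP-D3(BJ)/def2-SVP in the gas phase. The blind forecast of 19.0 kcal/mol for the barrier in free energy (harmonic, 1 M) above the separated molecules at B3LYP-D3(BJ)/def2-TZVP//B3LYP-D3(BJ)/def2-SVP in the gas phase lies 0.7 kcal/mol over the calculated value and counts as a hit.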